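On seeing `C[c:3]1c(=O)o[cH:6][cH:4][cH:8]1.CS[C:5]#[CH:7]>>CS[C:5]1=[CH:7][C@@:3]2(C)C(=O)O[C@@H:6]1[CH:4]=[CH:8]2` the forecaster thought of the ring as the diene and of the alkyne as the dienophile. As drawn, from left to right, this step is a Diels-Alder reaction of a 2-pyrone with an alkyne. Partner A is `C[c:3]1[cH:8][cH:4][cH:6]oc1=O`, which bears C3, C4, C6 and C8, and partner B is `[CH:7]#[C:5]SC`, which bears C5 and C7.

The drawing settles the connectivity. C3 bears the methyl group and is joined to the ester carbonyl carbon, while C6 is joined to the ring oxygen. C5 bears the methylthio group, and C7 is the terminal carbon of the alkyne. Two bonds form, C3-C7 and C6-C5. In the product, `CS[C:5]1=[CH:7][C@:3]2(C)[CH:8]=[CH:4][C@H:6]1OC2=O`, the ester unit bridges C3 and C6, and a double bond joins C5 to C7 while another joins C4 to C8.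

The forecaster mistook C3, beside the carbonyl, for the electrophilic end of the diene, and C6, beside the ring oxygen, for its nucleophilic end; in a 2-pyrone it is the other way round. Donation from sulfur should push density onto C7, which would make C7 the nucleophilic end of the alkyne and C5 the electrophilic one. On that mistaken view of the diene, the forecaster expected the two partners to meet head to tail, with C7 reaching toward C3 and that bond being the more developed one. On the same view, the forecaster argued that C6-C5 would join the two less reactive termini and would stay much longer. With one bond partly made and the other scarcely started, the transition state should sit around the middle of the path. The forecaster also reasoned that the ring would have to give up its own stabilization and that the alkyne would have to bend out of linearity. A thioether was thought to donate too weakly to make the reaction fast, so the climb should be a costly one.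

The calculation locates a saddle point with a single imaginary frequency of 476i cm-1. The path runs in one stage. The optimised structure has a C3-C7 distance of 2.22 Å at the transition state. The forecast of 2.12 Å for C3-C7 came out 0.10 Å too short, which counts as a hit. The other forming bond has a C6-C5 distance of 2.24 Å. The forecast of 2.62 Å for C6-C5 came out 0.38 Å too long. C3-C7 at the transition state, 2.22 Å, and C6-C5, 2.24 Å, are about the same. The finished bonds measure a C3-C7 distance of 1.54 Å at the product end of the path and a C6-C5 distance of 1.53 Å.

How far have the new bonds come at the saddle point? Bond orders are Wiberg bond orders in the IAO basis and charges are IAO charges, at B3LYP-D3(BJ)/def2-SVP. The bond order of C3-C7 at the transition state, 0.32, and that of C6-C5, 0.32, are about the same. C3-C7 has made 34% of its change in bond order at the transition state, and C6-C5 has made 32% of its change in bond order. The two forming bonds have made 33% of their change in bond order on average. The blind forecast that the transition state would be central does not hold: this is an early transition state. At the transition state, C3-C7 and C6-C5 are about equally far along, and along the path C3-C7 and C6-C5 change together. The ring of partner A shows a C8-C4 bond order of 1.45 at the transition state, a C3-C8 bond order of 1.36 and a C4-C6 bond order of 1.39. Partner B has a C7-C5 bond order of 2.37. Between the two partners, partner A has given up 0.06 e of charge at the transition state, and partner B has taken up 0.06 e of charge at the transition state.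

Energies come next. Unless something else is named, an energy here is an electronic energy at ωB97M-V/def2-TZVP on geometries from B3LYP-D3(BJ)/def2-SVP in the gas phase, and a barrier is counted from the separated molecules. The cost of reaching the saddle point divides between the partners: the electronic distortion energy of partner B at B3LYP-D3(BJ)/def2-SVP in the gas phase, 13.1 kcal/mol, is smaller than that of partner A, 18.4 kcal/mol. Against that cost stands an electronic interaction energy of -15.2 kcal/mol between the two distorted partners at the transition state at B3LYP-D3(BJ)/def2-SVP in the gas phase. The 18.4 kcal/mol of electronic energy to distort partner A, the 13.1 kcal/mol of electronic energy to distort partner B and the electronic interaction energy of -15.2 kcal/mol between them add up to the barrier of 16.3 kcal/mol in electronic energy above the separated molecules at B3LYP-D3(BJ)/def2-SVP in the gas phase. Over the whole step the calculation has a reaction energy in electronic energy between the separate, relaxed molecules of the two sides at ωB97M-V/def2-TZVP//B3LYP-D3(BJ)/def2-SVP in the gas phase that comes to -40.3 kcal/mol.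

That leaves the height of the climb. Keeping the structures of the saddle point and of the minima on both sides as B3LYP-D3(BJ)/def2-SVP gave them, the barrier in electronic energy above the separated molecules in the gas phase is 16.3 kcal/mol at B3LYP-D3(BJ)/def2-SVP, 15.9 kcal/mol at B3LYP-D3(BJ)/6-31G(d), 18.2 kcal/mol at M06-2X/6-31G(d), 16.1 kcal/mol at PBE0-D3(BJ)/def2-TZVP and 20.4 kcal/mol at ωB97M-V/def2-TZVP. The blind forecast of 26.0 kcal/mol for the barrier in electronic energy above the separated molecules at ωB97M-V/def2-TZVP//B3LYP-D3(BJ)/def2-SVP in the gas phase came out 5.6 kcal/mol too high.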